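On seeing `C/C=C\O` next to `NNCO`, the forecaster thought of a four-centre exchange. The forecaster pictured the double bond of one partner inserting into a single bond of the other. To the forecaster, such an exchange should be geometrically awkward and electronically mismatched, so the intrinsic barrier should be high.

For my own reference, what the drawn structures say. The labelled reaction is `C/[CH:1]=[CH:7]\O.N[NH:4][CH2:9]O>>C[CH:1]([CH:7](O)[NH:4]N)[CH2:9]O`. C9-C1 forms, N4-C7 forms, and C9-N4 breaks. C7-C1 is drawn double in the reactant and drops to a single bond in the product. C1, C7, N4 and C9 make up a ring of four atoms at the saddle point. C7 bears a hydroxyl group, C1 bears a methyl group, C9 bears a hydroxyl group, and N4 bears an amino group. The product is one molecule, `CC(CO)C(O)NN`.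

Then the softening argument. The forecaster reasoned that the hydroxyl group on C7 pushes electron density toward C1, so that C1 would be the nucleophilic end and C7 would welcome nitrogen. It reasoned that the hydroxyl group on C9 and the neighbouring nitrogen should let C9 loosen its bond to N4 and accept a nucleophile. The forecaster pictured a transition state with charge separation, and it thought that this polar character would bring the barrier below that of a purely neutral exchange. It thought that breaking a whole carbon-nitrogen bond would nonetheless keep the barrier up. On geometry, the forecaster expected C9-N4 to be clearly stretched and C9-C1 to be partly made but still long. The forecaster judged that making and breaking should stand at about the same stage, so the transition state should be central.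

Now the calculation, geometry before energy. The saddle point shows 2.53 Å for C9-C1 and 1.53 Å for N4-C7 and 2.08 Å for C9-N4 at the transition state. A note on terms: by bond order is meant the Wiberg bond order in the IAO basis, by charge the IAO charge, at B3LYP-D3(BJ)/def2-SVP on the data set's geometries. On how far each bond has changed: C9-C1 has made 37% of its change in bond order at the transition state, and N4-C7 has made 88% of its change in bond order. For the breaking bond, C9-N4 has made 63% of its change in bond order. Over the set, the three forming and breaking bonds have made 63% of their change in bond order on average. The former double bond appears as C7-C1 with a bond order of 1.08. For the charge separation, the calculation gives C1 with a charge of -0.41 e and C7 with a charge of 0.20 e. It also gives C9 with a charge of 0.01 e and N4 with a charge of -0.21 e.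

Convention for the energies: what follows is electronic energy at B3LYP-D3/TZVP in the gas phase wherever nothing else is named, with each barrier counted from the separate reactants, each as the data set optimised it on its own. Bond orders and charges are ours, at B3LYP-D3(BJ)/def2-SVP on the geometries of the RGD1 data set; the energies are that set's own, at B3LYP-D3/TZVP; the set assigned the saddle point to this reaction with a trained classifier, and it reports no path followed from it at a DFT level. The calculation gives a barrier in electronic energy at B3LYP-D3/TZVP in the gas phase (above the separate reactants, each as the data set optimised it on its own) that comes to 68.9 kcal/mol. Between the two sides it gives a -25.7 kcal/mol reaction energy in electronic energy at B3LYP-D3/TZVP in the gas phase (between the molecules of the two sides, each as the data set optimised it on its own). For the way back it gives a reverse barrier of 94.6 kcal/mol in electronic energy at B3LYP-D3/TZVP in the gas phase (above the product as the data set optimised it on its own).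

Verdicts, item by item. On the barrier: the blind forecast of 38.0 kcal/mol for the barrier in electronic energy at B3LYP-D3/TZVP in the gas phase (above the separate reactants, each as the data set optimised it on its own) came out 30.9 kcal/mol too low. On the forming carbon-carbon bond: the blind forecast of 2.15 Å for C9-C1 at the transition state came out 0.38 Å too short. On the breaking bond: the forecast of 2.00 Å for C9-N4 came out 0.08 Å too short, which counts as a hit. On the position of the saddle point: the blind forecast that the transition state would be central does not hold: the transition state is late.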